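`C[Si](C)(C)C[C:1]1=[CH:7][CH2:2][O:5][S@:6](=O)[CH2:9]1>>C[Si](C)(C)C[C:1]([CH:7]=[CH2:2])=[CH2:9].O=[S:6]=[O:5]`

`O=[S@@:6]1[CH2:9][CH:1]=[CH:7][CH2:2][O:5]1>>O=[S:6]=[O:5].[CH2:9]=[CH:1][CH:7]=[CH2:2]`

As drawn, from left to right, either reaction is a retro-hetero-Diels-Alder loss of sulfur dioxide from a sultine to a diene.

The single change between the two structures is the group on C1: the (trimethylsilyl)methyl member carries a (trimethylsilyl)methyl group at that carbon, and the hydrogen member carries a hydrogen atom. Each reactant is a six-membered ring of the atoms C1, C7, C2, O5, S6 and C9, with a carbon-carbon double bond between C1 and C7 and a further oxygen doubly bonded to S6 outside the ring. S6 is joined to C9 on one side and to O5 on the other, and O5 is joined to C2. In both members C9-S6 and C2-O5 break, and no bond forms between atoms that were apart. Among the remaining ring bonds, C9-C1 rises to a double bond, C7-C2 rises to a double bond, O5-S6 rises to a double bond, and C1-C7 drops to a single bond. C1 keeps all its neighbours; it is bonded directly to C9, the atom that loses its bond to S6. The products are sulfur dioxide, which holds S6, O5 and the outer oxygen, and a diene with the carbon chain C9, C1, C7, C2, bearing on C1 the group of its member.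

Which barrier is the lower is said only for gaps over 1.0 kcal/mol; both kinds of energy are computed on one set of geometries, optimised at B3LYP-D3(BJ)/def2-SVP, with the harmonic frequencies from there; the level and the medium stay the same throughout: B3LYP-D3(BJ)/def2-SVP, in the gas phase; either member's barrier starts from the reactant at its lowest located minimum; the zero-point-corrected energy is the electronic energy plus the zero-point energy of the harmonic vibrations. The members are compared by their exo transition states, and the endo ones are left out.

In electronic energy one finds a barrier of 20.0 kcal/mol for the (trimethylsilyl)methyl member and of 21.2 kcal/mol for the hydrogen member, a gap of 1.2 kcal/mol with the (trimethylsilyl)methyl member as the lower.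

The (trimethylsilyl)methyl member comes to a barrier of 18.2 kcal/mol in the zero-point-corrected energy, the hydrogen member to one of 19.4 kcal/mol; the (trimethylsilyl)methyl member's is the lower by 1.2 kcal/mol.

From electronic energy to the zero-point-corrected energy the (trimethylsilyl)methyl member's barrier moves by -1.8 kcal/mol and the hydrogen member's by -1.8 kcal/mol: taken as the hydrogen member's barrier less the (trimethylsilyl)methyl member's, the gap is +1.2 kcal/mol before the change and after, the same to the tenth.

Taking the counted pairs of the class together, 289 pairs of 249 reactions, a gap moves by 0.1 kcal/mol in the median where a barrier moves by 1.7 kcal/mol (sizes alone), and by 0.2 kcal/mol or less in eight pairs of ten; the order that is called in electronic energy, in 148 pairs, stands in the zero-point-corrected energy in 146, is turned round in none and is too close to call in 2; the count takes in this pair too.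

Where a further pair of the class comes in, the estimate of the gap in the zero-point-corrected energy is the gap in electronic energy, to within 0.2 kcal/mol in eight cases of ten; a barrier by itself moves by 1.7 kcal/mol in the median, at least twice as far as a gap (0.1 kcal/mol); none of these numbers says how accurate the harmonic treatment is.

This pair's gap moves by 0.0 kcal/mol, within the allowance of 0.2 kcal/mol; and the order stands: the lower barrier is the (trimethylsilyl)methyl member's in electronic energy and in the zero-point-corrected energy.

How often such an estimate holds was counted on some computed cases of the class; for further cases it may hold less often.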